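`COC(=O)[N-:2]/[N+:3](C)=[N:1]/C.c1coc([C:8]#[CH:4])c1>>COC(=O)[N:2]1[N:3](C)[N:1](C)[CH:4]=[C:8]1c1ccco1`

`CC(=O)[N-:2]/[N+:3](C)=[N:1]/C.c1coc([C:8]#[CH:4])c1>>CC(=O)[N:2]1[N:3](C)[N:1](C)[CH:4]=[C:8]1c1ccco1`

One class holds both reactions shown: taken from left to right as drawn, either one is a 1,3-dipolar cycloaddition of an azimine to an alkyne.

Same in both reactions: the alkyne on the left-hand side, a furan ring with an ethynyl group, where C8 is the alkyne carbon on the furan and C4 is the terminal carbon, carrying a hydrogen. Same too is the chain of three nitrogens in the azimine. N1 carries a methyl group and has a double bond to N3. N3 carries a methyl group and a formal plus charge. N2 carries a formal minus charge. Each left-hand side is two separate molecules; each right-hand side is one molecule, a five-membered ring of N2, N3, N1, C4 and C8, with the furan on C8. Two bonds form, in the methoxycarbonyl member and the acetyl member alike: N1-C4 and N2-C8. N1-N3 drops to a single bond. C4-C8 is a triple bond on the left and a double bond on the right. The formal charges on N3 and N2 are gone in the ring, and no connection between atoms is gone on the right.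

The one changed group sits on N2, an atom whose bonds change, on both sides of the arrow: methoxycarbonyl in the methoxycarbonyl member, acetyl in the acetyl member. On the right, N2 is the ring atom bonded to N3 and C8. Both groups attach through a carbonyl carbon, and the change lies one atom out from there: that carbon bears a methoxy oxygen in the methoxycarbonyl member and a methyl group in the acetyl member.

At neither level is a structure relaxed again: reactants and products stand as optimised at B3LYP-D3(BJ)/def2-SVP; one definition serves both members: right-hand side less left-hand side, taken between the separate, relaxed molecules of the two sides; lower means more negative or less positive, and a lower member is named only where the two differ by more than 1.0 kcal/mol; gas phase and electronic energy are common to the four reaction energies.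

The methoxycarbonyl member's reaction energy at M06-2X/def2-TZVP amounts to -61.2 kcal/mol, the acetyl member's to -62.3 kcal/mol; the two differ by 1.1 kcal/mol, with the acetyl member the lower.

For the reaction energy at ωB97M-V/def2-TZVP the calculation returns -63.9 kcal/mol for the methoxycarbonyl member and -65.0 kcal/mol for the acetyl member; the two differ by 1.1 kcal/mol, with the acetyl member the lower.

The difference, the acetyl member's reaction energy less the methoxycarbonyl member's, is what a formal exchange would cost or give: the acetyl member's reaction forwards together with the methoxycarbonyl member's backwards.

Putting ωB97M-V/def2-TZVP in place of M06-2X/def2-TZVP shifts the methoxycarbonyl member's reaction energy by -2.7 kcal/mol and the acetyl member's by -2.7 kcal/mol: the difference stays at -1.1 kcal/mol, the same to the tenth.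

In this class, where 570 pairs of 377 reactions are counted, a pair's difference changes by a median of 0.3 kcal/mol, against 2.8 kcal/mol for a reaction energy alone, both as sizes; in eight pairs out of ten the change is 0.7 kcal/mol or less; 473 pairs can be ranked at M06-2X/def2-TZVP, and at ωB97M-V/def2-TZVP the ranking is unchanged in 444, reversed in none and lost, as too close, in 29; this pair is part of that count.

If a further pair from the class is to be judged, the difference at M06-2X/def2-TZVP serves as the estimate at ωB97M-V/def2-TZVP, to within 0.7 kcal/mol eight times out of ten; in 444 of the 473 ranked pairs the lower member stays the same; one reaction energy alone shifts by 2.8 kcal/mol in the median, at least double the 0.3 kcal/mol of a difference; whether either level is right in itself, these counts do not say.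

In this pair the difference is the same to the tenth at both settings, within the rule's 0.7 kcal/mol; at M06-2X/def2-TZVP as at ωB97M-V/def2-TZVP, the lower reaction energy belongs to the acetyl member.

How often such an estimate holds was counted on some computed cases of the class; for further cases it may hold less often.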